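How close can somebody come to the barrier and the transition state of this step with nothing but the drawn structures?

Let us begin with what the forecaster could see, and what not. The forecaster could see the structures, the bonds that change, the level and the medium; it could see no number of the calculation. The reaction as drawn is `C[N:1]=[N+:8]=[N-:4].CC(=O)N(C)[C:5](C)=[CH2:6]>>CC(=O)N(C)[C@@:5]1(C)[N:1](C)[N:8]=[N:4][CH2:6]1`. The step drawn here, read from left to right, is a 1,3-dipolar cycloaddition of an azide to an alkene. Partner A is `C[N:1]=[N+:8]=[N-:4]`, which bears N1, N4 and N8, and partner B is `[CH2:6]=[C:5](C)N(C)C(C)=O`, which bears C5 and C6.

Read the drawing next. In partner A, N1 carries a methyl group and N4 is the free end of the chain of three nitrogens, with N8 in the middle. In partner B, C5 carries a methyl group and a nitrogen that bears a methyl and an acetyl group, while C6 is the methylene end of the double bond. Two bonds form, N1-C5 and N4-C6. N1-N8 drops to a single bond, and so does C5-C6. The product holds a ring of five atoms.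

The forecaster reasoned that the nitrogen on C5 would push electron density toward C6 and make C6 the nucleophilic end of the alkene. It reasoned that N4 would be the electrophilic end of the azide, so N4-C6 should be the matched pairing. The forecaster expected N4-C6 to be the shorter forming bond. It judged that the methyl group on N1 and the substituents on C5 would work against N1-C5, so that bond should be noticeably longer. On the barrier it reasoned that the donor nitrogen would pull the value down. It thought that the approach to the substituted C5 and the lost conjugation of the nitrogen with the alkene would push the value back up. The forecaster concluded that the forming bonds would still be long and the ring unclosed, so the transition state should be central.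

Now to the calculation. The optimised saddle point has a single imaginary frequency of 369i cm-1. At the methylene end the structure has N4-C6 measuring 2.03 Å at the transition state. The forecast of 2.08 Å for N4-C6 was 0.05 Å too long, which counts as a hit. On the side of the methyl-bearing nitrogen stands N1-C5 measuring 2.28 Å. The forecast of 2.40 Å for N1-C5 was 0.12 Å too long, which counts as a hit. For comparison, the finished ring has N4-C6 measuring 1.47 Å at the product end of the path and N1-C5 measuring 1.48 Å.

How far along are the two forming bonds at the saddle point? By bond order is meant the Wiberg bond order in the IAO basis, by charge the IAO charge, at B3LYP-D3(BJ)/def2-SVP. The structure carries an N4-C6 bond order of 0.44 at the transition state and an N1-C5 bond order of 0.24. Along the ring it also carries an N1-N8 bond order of 1.44, a C5-C6 bond order of 1.44 and an N8-N4 bond order of 1.98. N4-C6 has made 44% of its change in bond order, and N1-C5 has made 26% of its change in bond order. On average the two forming bonds stand at 35% of their change in bond order. The blind forecast that the transition state would be central does not hold: the saddle point is early. Along the path the bonds change in one stage.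

The energies come next, and they need a convention: the level is ωB97M-V/def2-TZVP//B3LYP-D3(BJ)/def2-SVP in the gas phase, the energies are given in electronic energy and a barrier is counted from the separated molecules, unless something else is named. Begin with the price of bending the two partners into their saddle-point shapes. The electronic distortion energy of partner A at B3LYP-D3(BJ)/def2-SVP in the gas phase, 24.9 kcal/mol, is larger than that of partner B, 10.2 kcal/mol. Against that price stands an electronic interaction energy of -19.3 kcal/mol between the two distorted partners at the transition state at B3LYP-D3(BJ)/def2-SVP in the gas phase. Between the two ends of the step the calculation has a -30.0 kcal/mol reaction energy in electronic energy between the separate, relaxed molecules of the two sides at ωB97M-V/def2-TZVP//B3LYP-D3(BJ)/def2-SVP in the gas phase.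

That leaves the barrier itself. Level after level on the same structures (the saddle point and the minima on both sides, from B3LYP-D3(BJ)/def2-SVP), the barrier in electronic energy above the separated molecules in the gas phase reads 15.9 kcal/mol at B3LYP-D3(BJ)/def2-SVP, 16.0 kcal/mol at PBE0-D3(BJ)/def2-SVP, 19.7 kcal/mol at PBE0-D3(BJ)/def2-TZVP, 20.7 kcal/mol at ωB97X-D/def2-SVP and 22.9 kcal/mol at ωB97M-V/def2-TZVP. The blind forecast of 20.0 kcal/mol for the barrier in electronic energy above the separated molecules at ωB97M-V/def2-TZVP//B3LYP-D3(BJ)/def2-SVP in the gas phase was 2.9 kcal/mol too low.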